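`CC(C)(C)[CH:8]=[N+:1]=[N-:4].COC(=O)C[C:2]#[CH:5]`

Which alkyne carbon does C8 of the diazo compound bond to? Let us put both molecules on the board and work from there. We have `CC(C)(C)[CH:8]=[N+:1]=[N-:4]` and `COC(=O)C[C:2]#[CH:5]`. In the diazo compound, C8 carries a hydrogen and the tert-butyl group, N1 is the middle nitrogen with the formal positive charge, and N4 is the terminal nitrogen with the formal negative charge. In the alkyne, C5 is the terminal carbon with its hydrogen, and C2 is the inner carbon, bonded to a methylene group that carries the methyl ester group.

The two ends of the diazo unit, C8 and N4, have to reach the two carbons of the triple bond, and we see exactly two ways of pairing them. We name each path for where the substituted carbon C2 ends up. On the substituted carbon at nitrogen path we draw `CC(C)(C)[CH:8]=[N+:1]=[N-:4].COC(=O)C[C:2]#[CH:5]>>COC(=O)C[C:2]1=[CH:5][C@H:8](C(C)(C)C)[N:1]=[N:4]1`. Here C8-C5 forms and N4-C2 forms. On the substituted carbon at carbon path we draw `CC(C)(C)[CH:8]=[N+:1]=[N-:4].COC(=O)C[C:2]#[CH:5]>>COC(=O)C[C:2]1=[CH:5][N:4]=[N:1][C@@H:8]1C(C)(C)C`. Here C8-C2 forms and N4-C5 forms. Each path makes two new bonds and closes a five-membered ring out of C2, C5, C8, N1 and N4, and in each product C8-N1 drops to a single bond and C2-C5 drops from a triple to a double bond.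

Now we compare the two rings as drawn. In the product of the substituted carbon at nitrogen path, C2 is bonded to N4 and C5 stands between C2 and C8, so the carbon with the ester arm and the carbon with the tert-butyl group are kept apart by one ring atom. In the product of the substituted carbon at carbon path, C2 and C8 are directly bonded, and C5, with its hydrogen, is bonded to N4.

One definition belongs on the board here: by bond order is meant the Wiberg bond order in the IAO basis, at B3LYP-D3(BJ)/def2-SVP. The two drawings pose three questions. How long are the new bonds at each transition state? How far has each of them come? And how high is each barrier?

We begin with the substituted carbon at nitrogen path. Its reacting atoms form a ring of five atoms at the transition state, and the optimised structure has lengths of 2.24 Å for C8-C5 and 2.35 Å for N4-C2 at the transition state of the substituted carbon at nitrogen path. C8-C5 stands at 30% of its change in bond order, and N4-C2 stands at 22% of its change in bond order.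

We turn to the substituted carbon at carbon path, whose reacting atoms also form a ring of five atoms at the transition state. Here the computed structure shows lengths of 2.31 Å for C8-C2 and 2.27 Å for N4-C5 at the transition state of the substituted carbon at carbon path. C8-C2 stands at 29% of its change in bond order, and N4-C5 stands at 24% of its change in bond order.

Both pairs of new bonds are on the board now, and the energies come next. Everything from here on needs one convention: unless something else is named, an energy here is an electronic energy at ωB97M-V/def2-TZVP on geometries from B3LYP-D3(BJ)/def2-SVP in the gas phase and a barrier is counted from the separated molecules. In the calculation, going from the substituted carbon at nitrogen path to the substituted carbon at carbon path raises the barrier in electronic energy above the separated molecules at ωB97M-V/def2-TZVP//B3LYP-D3(BJ)/def2-SVP in the gas phase by 3.2 kcal/mol, from 11.9 kcal/mol to 15.1 kcal/mol. We can write beneath the fork that the substituted carbon at nitrogen path is favoured over the substituted carbon at carbon path, of the paths computed.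

What about the two products of the fork? The reaction energy in electronic energy between the separate, relaxed molecules of the two sides at ωB97M-V/def2-TZVP//B3LYP-D3(BJ)/def2-SVP in the gas phase on the substituted carbon at carbon path, -60.5 kcal/mol, is higher than that on the substituted carbon at nitrogen path, -61.6 kcal/mol. And where do these saddle points stand along their paths? The transition state is early in both paths. One comparison remains for the board: the barrier in electronic energy above the separated molecules at B3LYP-D3(BJ)/def2-SVP in the gas phase on the substituted carbon at carbon path, 10.7 kcal/mol, is higher than that on the substituted carbon at nitrogen path, 8.1 kcal/mol.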